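`[H]/N=C1/C[C@H:6]2[CH-:9][N@@+:1]12C`

Between N1, C6 and C9, which bonds have to be made and which broken in `[H]/N=C1/C[C@H:6]2[CH-:9][N@@+:1]12C>>[H]/N=C1/C[CH:6]=[CH:9][N:1]1C`? A class here gathers steps in which the same bonds change; in this step a carbon-nitrogen bond breaks and a carbon-carbon single bond becomes a double bond; its fellow members are steps that start from one molecule, from a public data set, recomputed here. Membership goes by the changing bonds and by which of them share an atom, not by what else the molecule bears; the largest member has 10 non-hydrogen atoms.

What is the starting molecule? It is a bicycle of seven non-hydrogen atoms. N1 carries the positive formal charge and four bonds: to the methyl group, to the imine carbon, to C6 and to C9. C9 carries the negative formal charge and one hydrogen, and it is bonded to C6 and N1. The molecule is neutral overall, with its two formal charges on the neighbouring atoms N1 and C9. C6 holds one hydrogen and is bonded to a methylene carbon. That methylene carbon is bonded to the imine carbon, and these two atoms close a ring of four atoms with N1 and C6. The imine nitrogen stands outside the ring and bears one hydrogen.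

Which bonds change as drawn? N1-C6 breaks, and C6-C9 rises to a double bond. The stereocentres drawn at C6 and N1 are gone from the product.

What is new in the product? A ring of five atoms runs through N1, C9, C6, the methylene carbon and the imine carbon, and it holds the new double bond. C6 and C9 each bear one hydrogen, and N1, now uncharged, bears three bonds.

B3LYP-D3(BJ)/def2-SVP for energies, geometries and harmonic frequencies alike, an ideal gas at 298.15 K and 1 atm; in this class one molecule passes through the saddle point, and barriers count from the minimum at the reactant end of the path. A free energy of activation holds more than the electronic barrier: the changes in zero-point energy and thermal enthalpy, and the entropy change times minus the temperature. This step's barrier goes from 7.3 kcal/mol in electronic energy to 6.7 kcal/mol in free energy: by -0.6 kcal/mol. 74 of this class's steps give a median correction of -1.0 kcal/mol; their middle four fifths span -1.6 kcal/mol to -0.5 kcal/mol; the step told here lies inside that range. For a further step of the class: its electronic barrier less 1.0 kcal/mol, margin 0.6 kcal/mol: enough in at least four of five counted steps. Applied here the rule yields 6.3 kcal/mol, the calculation 6.7 kcal/mol; that leaves 0.4 kcal/mol, which is inside the margin.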